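How high is the barrier when this chain closes on itself, and how far does that number depend on what surrounds the molecule?

Start with the drawing: `Cl/[CH:2]=[CH:4]/COC/[CH:1]=[CH:3]/[CH:9]=[CH2:6]>>Cl[C@H:2]1[CH2:6][CH:9]=[CH:3][C@H:1]2COC[C@@H:4]21`. Take the labelled carbons one at a time. C2 bears the chlorine and one hydrogen, and it is double-bonded to C4. C4 bears the tether: a methylene, an ether oxygen and another methylene, three atoms in a row, and that tether ends on C1. C1 is double-bonded to C3, C3 is singly bonded to C9, and C9 is double-bonded to C6, a methylene end. So the chain holds two parts that can meet. C1, C3, C9 and C6 make a conjugated diene, with the tether on one of its ends and two hydrogens on the other. C2 and C4 make a lone double bond, with chlorine on one carbon and the tether on the other.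

Now read across the arrow. Two bonds form: C6-C2 joins the methylene end of the diene to the carbon with the chlorine, and C1-C4 joins the two carbons that hold the tether. C9-C3 rises to a double bond. C6-C9, C3-C1 and C2-C4 each drop to a single bond. Nothing changes at the chlorine or at the oxygen. Walk round the product and you pass C2, C6, C9, C3, C1 and C4: a six-membered ring, with one double bond in it, between C9 and C3. C1 and C4 also belong to a five-membered ring, closed by the tether and holding the oxygen. So one open chain becomes two fused rings in this one step. C2 keeps its chlorine, C6 is now a ring methylene, and C1, C2 and C4 are stereocentres as drawn.

That leaves the height of the climb to this ring closure. Energies are electronic, at B3LYP-D3(BJ)/def2-SVP; the barrier is counted from the minimum at the reactant end of the path; each number in a solvent rests on single points at the gas-phase geometries and is set against the gas phase; 0.5 kcal/mol or less counts as about the same. For this closure the calculation finds a barrier of 22.8 kcal/mol in the gas phase. In acetonitrile the conductor-like model lowers the barrier by 0.7 kcal/mol and SMD lowers it by 1.0 kcal/mol. In toluene the conductor-like model lowers the barrier by 0.4 kcal/mol and SMD lowers it by 0.4 kcal/mol: both count as about the same as in the gas phase. In the conductor-like model the barrier comes out about the same in acetonitrile and in toluene: 0.3 kcal/mol apart. Charges are IAO charges. The labelled atoms are the six carbons C1, C2, C3, C4, C6 and C9 of the diene and the chlorine-bearing double bond, and at them C6-C2 and C1-C4 form, C9-C3 rises to a double bond, and C6-C9, C3-C1 and C2-C4 each drop to a single bond. The labelled atoms bear about as much charge, whatever its sign, at the transition state as at the reactant end of the path. Of every 100 steps computed alike whose labelled atoms bear about as much charge, signs aside, at the transition state, acetonitrile in the conductor-like model lowers the barrier in 51, leaves it about the same in 33 and raises it in 16: this step is one of the 51 with the lower barrier; in SMD acetonitrile lowers this step's barrier.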